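`CCOC(=O)[C@H:5]1[CH:8]=[N:2][CH2:4]1`

The bonds that have to change are C5-C4, C5-C8, N2-C4 and C8-N2, and the step is `CCOC(=O)[C@H:5]1[CH:8]=[N:2][CH2:4]1>>CCOC(=O)/[CH:5]=[CH:8]\[N:2]=[CH2:4]`. I read the left side. It is a four-membered ring of C5, C8, N2 and C4, with the ester group on C5 and a double bond between C8 and N2. C5-C4 breaks. C5-C8 rises to a double bond. N2-C4 rises to a double bond. C8-N2 drops to a single bond. The ring is gone on the right, and an open chain stands there, with the ester group at C5 and a methylene end at C4. The step drawn here, read from left to right, is a four-electron ring opening of a 1-azetine.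

Now the geometry. The saddle point and the minima on both sides were optimised at B3LYP-D3(BJ)/def2-SVP. At the saddle point the ester carbonyl group is s-trans to the forming C5-C8 double bond. Every other level here is a single point on those geometries. I have three open questions. How high is the barrier at the level of the geometry? What do the other levels give for this same saddle point? And what does each give for the reaction energy? Unless something else is named, an energy here is an electronic energy at B3LYP-D3(BJ)/def2-SVP in the gas phase, and a barrier is counted from the reactant at its lowest located minimum.

I start with the climb. With the saddle point and the minima on both sides kept as optimised at B3LYP-D3(BJ)/def2-SVP, the barrier in electronic energy above the reactant at its lowest located minimum in the gas phase comes to 31.6 kcal/mol at B3LYP-D3(BJ)/def2-SVP, 33.3 kcal/mol at B3LYP/6-31G(d), 32.9 kcal/mol at B3LYP/def2-SVP, 32.1 kcal/mol at B3LYP-D3(BJ)/6-31G(d), 35.9 kcal/mol at ωB97M-V/def2-TZVP and 37.0 kcal/mol at ωB97X-D/def2-TZVP.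

I turn to the two ends of the step, ring and open chain. I begin with a reaction energy in electronic energy between the separate, relaxed molecules of the two sides at B3LYP-D3(BJ)/def2-SVP in the gas phase that comes to -10.1 kcal/mol. Then I write down a reaction energy in electronic energy between the separate, relaxed molecules of the two sides at B3LYP/6-31G(d)//B3LYP-D3(BJ)/def2-SVP in the gas phase that comes to -8.3 kcal/mol. Beside it I set a reaction energy in electronic energy between the separate, relaxed molecules of the two sides at B3LYP/def2-SVP//B3LYP-D3(BJ)/def2-SVP in the gas phase that comes to -9.8 kcal/mol. My list goes on with a reaction energy in electronic energy between the separate, relaxed molecules of the two sides at B3LYP-D3(BJ)/6-31G(d)//B3LYP-D3(BJ)/def2-SVP in the gas phase that comes to -8.5 kcal/mol. The next entry is a reaction energy in electronic energy between the separate, relaxed molecules of the two sides at ωB97M-V/def2-TZVP//B3LYP-D3(BJ)/def2-SVP in the gas phase that comes to -4.1 kcal/mol. It ends with a reaction energy in electronic energy between the separate, relaxed molecules of the two sides at ωB97X-D/def2-TZVP//B3LYP-D3(BJ)/def2-SVP in the gas phase that comes to -4.4 kcal/mol.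

Now the shifts, each counted against the level of the geometry. I keep the sequence I used for the barriers and take them one at a time. To begin, going from B3LYP-D3(BJ)/def2-SVP to B3LYP/6-31G(d)//B3LYP-D3(BJ)/def2-SVP, in electronic energy in the gas phase, raises the barrier, counted from the reactant at its lowest located minimum, by 1.7 kcal/mol. Next, going from B3LYP-D3(BJ)/def2-SVP to B3LYP/def2-SVP//B3LYP-D3(BJ)/def2-SVP, in electronic energy in the gas phase, raises the barrier, counted from the reactant at its lowest located minimum, by 1.2 kcal/mol. I go on: going from B3LYP-D3(BJ)/def2-SVP to B3LYP-D3(BJ)/6-31G(d)//B3LYP-D3(BJ)/def2-SVP, in electronic energy in the gas phase, moves the barrier, counted from the reactant at its lowest located minimum, by 0.4 kcal/mol, which counts as about the same. Then, going from B3LYP-D3(BJ)/def2-SVP to ωB97M-V/def2-TZVP//B3LYP-D3(BJ)/def2-SVP, in electronic energy in the gas phase, raises the barrier, counted from the reactant at its lowest located minimum, by 4.3 kcal/mol. Last, going from B3LYP-D3(BJ)/def2-SVP to ωB97X-D/def2-TZVP//B3LYP-D3(BJ)/def2-SVP, in electronic energy in the gas phase, raises the barrier, counted from the reactant at its lowest located minimum, by 5.4 kcal/mol.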